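Start with the ring of atoms in which the bonds change, inside this reaction: `[H]/N=[CH:5]\[C:7](N)=[C:9](\N)[N:6](N)N>>N[C:7]#[C:9]N.[H]/N=[CH:5]\[N:6](N)N`. A carbon-nitrogen bond forms, a carbon-carbon bond breaks, a carbon-nitrogen bond breaks and a carbon-carbon double bond becomes a triple bond: this pattern the step shares with the other members of its class, steps that start from one molecule, all from a public data set, all recomputed at one level. The sorting looks at the changing bonds and at which of them share an atom, at nothing beyond in the molecule; the members hold up to 10 non-hydrogen atoms. At the saddle point that ring has four atoms, C5, C7, C9 and N6, linked in that order and closed by N6-C5, the bond that forms. The reactant is one open-chain molecule built on the C9-C7 double bond. C7 bears an amino group and C5; C5 carries one hydrogen and a double bond to a nitrogen with its own hydrogen. C9 bears a second amino group and N6, and N6 is bonded to two further nitrogen atoms, each an amino group. As drawn, N6 and C5 are unbonded, with C7 and C9 between them. In the same step N6-C5 forms, C7-C5 breaks, N6-C9 breaks and C9-C7 becomes a triple bond. Two molecules result: the alkyne `NC#CN`, each end of its new triple bond bearing one amino group, and `[H]/N=[CH:5]\[N:6](N)N`, in which the new bond joins C5 to N6. B3LYP-D3(BJ)/def2-SVP, gas phase, for energies, geometries and harmonic frequencies alike; in this class one molecule passes through the saddle point, and both barriers count from the minimum at the reactant end of the path. To the electronic barrier is added the change in zero-point energy, the energy that a molecule's vibrations keep even at absolute zero. With zero-point energy the barrier of this step reads 79.3 kcal/mol, in electronic energy 82.1 kcal/mol: they differ by the correction, -2.8 kcal/mol. The class is counted over 50 steps: their median correction is -2.8 kcal/mol, and four in five of them fall between -3.8 kcal/mol and -2.2 kcal/mol; the step told here lies inside that range. For a further step of the class: its electronic barrier less 2.8 kcal/mol, margin 1.0 kcal/mol: enough in at least four of five counted steps. On this step the rule predicts 79.3 kcal/mol, the calculation finds 79.3 kcal/mol, 0.0 kcal/mol away, inside the margin.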